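`Clc1ccc([C:3]([CH2:8][O:6][CH:9]=[CH2:1])=[CH2:2])cc1`

Student: How far does the barrier of this rearrangement depend on the level at which it is evaluated?

Tutor: Look at the ring of atoms in which the bonds change. At the saddle point the reacting atoms C1, C2, C3, C8, O6 and C9 form a ring of six, and its shape is a boat. The starting molecule is `Clc1ccc([C:3]([CH2:8][O:6][CH:9]=[CH2:1])=[CH2:2])cc1`. In it, O6 links the methylene C8 to the vinyl carbon C9, C9 is doubly bonded to C1, and C3, which carries the chlorophenyl group, is doubly bonded to C2. The two chain ends are C1 and C2. C1-C2 forms. O6-C8 breaks. Around the ring the remaining bonds trade places: C9-O6 rises to a double bond, C8-C3 rises to a double bond, C1-C9 drops to a single bond, and C3-C2 drops to a single bond. What results is the aldehyde `Clc1ccc([C:3](=[CH2:8])[CH2:2][CH2:1][CH:9]=[O:6])cc1`, with the chlorophenyl group still on C3.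

The saddle point and the minima on both sides were optimised at B3LYP-D3(BJ)/def2-SVP; each further level is a single point on those structures. Two questions are open. What does the change to each further level do to the barrier? And how high is the barrier at each of them?

A convention is needed here: energies are given in electronic energy at B3LYP-D3(BJ)/def2-SVP in the gas phase, unless something else is named, and a barrier is counted from the reactant at its lowest located minimum.

Now the shifts, one level after another. To begin, in electronic energy in the gas phase, the change from B3LYP-D3(BJ)/def2-SVP to B3LYP/6-31G(d)//B3LYP-D3(BJ)/def2-SVP moves the barrier, counted from the reactant at its lowest located minimum, by 0.7 kcal/mol, which counts as about the same. Next, in electronic energy in the gas phase, the change from B3LYP-D3(BJ)/def2-SVP to PBE0-D3(BJ)/def2-TZVP//B3LYP-D3(BJ)/def2-SVP raises the barrier, counted from the reactant at its lowest located minimum, by 1.5 kcal/mol. Then come the two range-separated levels. For one of them, in electronic energy in the gas phase, the change from B3LYP-D3(BJ)/def2-SVP to ωB97M-V/def2-TZVP//B3LYP-D3(BJ)/def2-SVP raises the barrier, counted from the reactant at its lowest located minimum, by 5.4 kcal/mol. For its companion, in electronic energy in the gas phase, the change from B3LYP-D3(BJ)/def2-SVP to ωB97X-D/def2-TZVP//B3LYP-D3(BJ)/def2-SVP raises the barrier, counted from the reactant at its lowest located minimum, by 5.5 kcal/mol.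

With the shifts told, here are the heights themselves, in the same order of levels: the barrier in electronic energy above the reactant at its lowest located minimum in the gas phase, always with the saddle point and the minima on both sides as optimised at B3LYP-D3(BJ)/def2-SVP, comes to 29.4 kcal/mol at B3LYP-D3(BJ)/def2-SVP, 30.1 kcal/mol at B3LYP/6-31G(d), 31.0 kcal/mol at PBE0-D3(BJ)/def2-TZVP, 34.9 kcal/mol at ωB97M-V/def2-TZVP and 34.9 kcal/mol at ωB97X-D/def2-TZVP.

You will also ask what the rearrangement releases. At the geometry's own level the calculation finds a -17.6 kcal/mol reaction energy in electronic energy between the separate, relaxed molecules of the two sides at B3LYP-D3(BJ)/def2-SVP in the gas phase. The single point with the neighbouring basis set yields a -19.1 kcal/mol reaction energy in electronic energy between the separate, relaxed molecules of the two sides at B3LYP/6-31G(d)//B3LYP-D3(BJ)/def2-SVP in the gas phase. After that comes a -19.0 kcal/mol reaction energy in electronic energy between the separate, relaxed molecules of the two sides at PBE0-D3(BJ)/def2-TZVP//B3LYP-D3(BJ)/def2-SVP in the gas phase. The following level has a -18.4 kcal/mol reaction energy in electronic energy between the separate, relaxed molecules of the two sides at ωB97M-V/def2-TZVP//B3LYP-D3(BJ)/def2-SVP in the gas phase. The list closes with a -19.4 kcal/mol reaction energy in electronic energy between the separate, relaxed molecules of the two sides at ωB97X-D/def2-TZVP//B3LYP-D3(BJ)/def2-SVP in the gas phase.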